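`C[C@@:3](C(F)(F)C(F)(F)F)([CH2:6][CH:5]=[CH2:1])[CH:9]=[CH2:8]`

Notes to self, so I can redo this one in my head. Start with the ring of six reacting atoms: going round, C3, C9, C8, C1, C5, C6, and back to C3. In the reactant `C[C@@:3](C(F)(F)C(F)(F)F)([CH2:6][CH:5]=[CH2:1])[CH:9]=[CH2:8]` this ring is open between C1 and C8. C3 is the quaternary carbon: it carries a methyl group, the pentafluoroethyl group, the vinyl arm made of C9 and C8, and the allyl arm made of C6, C5 and C1. The product is `C/[C:3](C(F)(F)C(F)(F)F)=[CH:9]\[CH2:8][CH2:1][CH:5]=[CH2:6]`. The whole change, written out, is `C[C@@:3](C(F)(F)C(F)(F)F)([CH2:6][CH:5]=[CH2:1])[CH:9]=[CH2:8]>>C/[C:3](C(F)(F)C(F)(F)F)=[CH:9]\[CH2:8][CH2:1][CH:5]=[CH2:6]`.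

Reading off the drawings: C1-C8 forms between the two terminal methylene carbons, and C6-C3 breaks at the quaternary centre. C3-C9 rises to a double bond and C5-C6 rises to a double bond. C9-C8 drops to a single bond and C1-C5 drops to a single bond. The methyl and the pentafluoroethyl group stay on C3 and end up on the new alkene. At the transition state the reacting atoms form a ring of six atoms, and its shape is a boat.

Questions to carry along the path. Where in the stretch of bond change does the transition state lie? Do C1-C8 and C6-C3 change together or one after the other? How high is the climb?

Conventions, stated once: bond orders are Wiberg bond orders in the IAO basis and charges are IAO charges. Likewise, energies are given in electronic energy at B3LYP-D3(BJ)/def2-SVP in the gas phase, unless something else is named, and a barrier is counted from the minimum at the reactant end of the path.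

Now walk the path from the reactant end. The thing to look at there is the gap between the two methylene ends against the length of the bond at C3. In the calculation, at 3% of the stretch of the path in which the bonds change the electronic energy at B3LYP-D3(BJ)/def2-SVP in the gas phase is 17.6 kcal/mol above the minimum at the reactant end of the path, with C1-C8 at 2.74 Å (bond order 0.03), C6-C3 at 1.73 Å (0.86).

Next, the position of the top. The computed path says that the transition state lies at 50% of the stretch of the path in which the bonds change. At that spot I want the two sigma bonds side by side: at 50% of the stretch of the path in which the bonds change the electronic energy at B3LYP-D3(BJ)/def2-SVP in the gas phase is 35.7 kcal/mol above the minimum at the reactant end of the path, with C1-C8 at 2.30 Å (bond order 0.35), C6-C3 at 2.29 Å (0.35).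

The height of the climb comes out as a barrier of 35.7 kcal/mol in electronic energy above the minimum at the reactant end of the path at B3LYP-D3(BJ)/def2-SVP in the gas phase. A single-point energy on the same geometry yields a barrier of 44.0 kcal/mol in electronic energy above the minimum at the reactant end of the path at ωB97M-V/def2-TZVP//B3LYP-D3(BJ)/def2-SVP in the gas phase.

Then on to the product end, where the same two distances are again the thing to check. Here at 98% of the stretch of the path in which the bonds change the electronic energy at B3LYP-D3(BJ)/def2-SVP in the gas phase is 14.4 kcal/mol above the minimum at the reactant end of the path, with C1-C8 at 1.68 Å (bond order 0.90), C6-C3 at 2.68 Å (0.02).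

That leaves the question of sequence. For the character of the path, along the path the bonds change in one stage. As for the sequence within it, along the path C6-C3 changes before C1-C8.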